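What exactly happens in this step, and how far does its barrier depend on the calculation behind it?

Take the step as drawn: `C=[C:3]=[CH:4][C:1](N)(N)[N:2](C)C>>C=[C:3]([CH:4]=[C:1](N)N)[N:2](C)C`. The steps of its class are taken from two public data sets and computed anew: those in which the same pattern of bonds between the same elements forms, breaks and changes in order.

On the left, C1 is a saturated carbon with four neighbours: two amino groups, the dimethylamino nitrogen N2, and C4. N2 carries two methyl groups, and C1 is its third carbon neighbour. C4 bears one hydrogen and is joined by a double bond to C3. C3 is joined by a second double bond to a methylene end, which makes the reactant an allene with C3 as its central carbon. C3 bears no hydrogen, and its two neighbours are both carbons. Both structures are neutral, with no formal charge drawn.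

Now read across to the right-hand side. Four bonds change. N2-C3 forms and N2-C1 breaks. C3-C4 drops to a single bond, and C1-C4 rises to a double bond. At the saddle point the reacting atoms N2, C1, C4 and C3 form a ring of four atoms. The two amino groups, the two methyl groups and the hydrogen on C4 stay on the atoms that carried them on the left.

The product is a diene. C3 now bears the dimethylamino group beside its double bond to the methylene end, and C1, now with three neighbours, bears the two amino groups and the new double bond to C4.

Both barriers are electronic energies in the gas phase, counted from the minimum at the reactant end of the path, on geometries from B3LYP-D3(BJ)/def2-SVP. From B3LYP/def2-SVP to B3LYP-D3(BJ)/def2-SVP this step's barrier goes from 31.9 kcal/mol to 31.0 kcal/mol: by -0.9 kcal/mol. Among the 181 steps of its class computed alike the median move is -0.4 kcal/mol; between -1.1 kcal/mol and +0.1 kcal/mol lie eight of ten: this step lies inside that span. Between B3LYP/def2-SVP and B3LYP-D3(BJ)/def2-SVP the class's median move is small, -0.4 kcal/mol: on a next step of this class computed alike it is the allowance that counts: 0.7 kcal/mol around the barrier at B3LYP/def2-SVP with the median added, as in eight of ten or more of these steps. For this step too the sum came within the allowance: 31.5 kcal/mol, 0.5 kcal/mol from its barrier at B3LYP-D3(BJ)/def2-SVP; without the median added the miss is 0.9 kcal/mol; this step is one of the 181 steps counted.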